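When a five-membered ring gives up sulfur dioxide, what can a single group on that ring change? Look at the two rings in front of you. `C[C:3]1=[C:1](c2ccccc2Cl)[CH2:2][S:9](=O)(=O)[CH2:7]1` carries a 2-chlorophenyl group on C1, and `CC1=C(F)CS(=O)(=O)C1` carries a fluoro group there. For the 2-chlorophenyl member the whole change reads `C[C:3]1=[C:1](c2ccccc2Cl)[CH2:2][S:9](=O)(=O)[CH2:7]1>>C[C:3]([C:1](c1ccccc1Cl)=[CH2:2])=[CH2:7].O=[S:9]=O`.

Now go through the drawing with me. S9 is held by two ring carbons, C2 and C7, and both C2-S9 and C7-S9 break. Among the carbons, C2-C1 rises to a double bond, C3-C7 rises to a double bond, and C1-C3 drops to a single bond. Where does the group stand relative to the breaking bonds? C1 is bonded directly to C2 and stands two bonds from C7.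

That gives you some questions. Does the group touch the barrier at all? Where does each step end? Do C2-S9 and C7-S9 respond to the group in different ways? What charge sits on C2?

Barriers are counted from the reactant at its lowest located minimum; unless something else is named they are given in electronic energy, in the gas phase, at ωB97M-V/def2-TZVP//B3LYP-D3(BJ)/def2-SVP. How high is the barrier for each member? In the calculation, from the fluoro member to the 2-chlorophenyl member the barrier in electronic energy above the reactant at its lowest located minimum at ωB97M-V/def2-TZVP//B3LYP-D3(BJ)/def2-SVP in the gas phase goes up by 1.1 kcal/mol, from 33.9 kcal/mol to 35.0 kcal/mol. And how do the two barriers stand at the level that gave the geometries? The barrier in electronic energy above the reactant at its lowest located minimum at B3LYP-D3(BJ)/def2-SVP in the gas phase for the fluoro member, 20.0 kcal/mol, and that for the 2-chlorophenyl member, 19.9 kcal/mol, are about the same.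

Where does each step end, once the fragments have separated? The products are `C=C(C)C(=C)c1ccccc1Cl` and `C=C(C)C(=C)F`, each beside `O=S=O`. The reaction energy in electronic energy between the separate, relaxed molecules of the two sides at ωB97M-V/def2-TZVP//B3LYP-D3(BJ)/def2-SVP in the gas phase for the fluoro member, 15.1 kcal/mol, is lower than that for the 2-chlorophenyl member, 20.0 kcal/mol.

Now the transition state of each member. By bond order is meant the Wiberg bond order in the IAO basis, by charge the IAO charge, at B3LYP-D3(BJ)/def2-SVP. The transition state is central in both members. Take C2-S9, the bond beside the group, and then C7-S9: how far has each come, and what charges do C7 and S9 carry? The two members are about the same in the share of its change in bond order that C2-S9 has made, the share of its change in bond order that C7-S9 has made, the charge on C7 and the charge on S9, all at the transition state.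

Then C2 itself, the carbon between C1 and S9: what charge does it carry in each member? The charge on C2 at the transition state of the 2-chlorophenyl member, -0.34 e, is more positive than that at the transition state of the fluoro member, -0.39 e. Does the charge on C2 go along with the barrier in this pair? In this pair the lower barrier in electronic energy above the reactant at its lowest located minimum at ωB97M-V/def2-TZVP//B3LYP-D3(BJ)/def2-SVP in the gas phase goes with the more negative charge on C2 at the transition state.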